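In the reaction `CC(C)(C)[SiH2:2][O:5]/[CH:6]=[CH:3]\[C:7](C)=[O:4]>>CC(C)(C)[SiH2:2][O:4]/[C:7](C)=[CH:3]\[CH:6]=[O:5]`, silicon Si2 carries a tert-butyl group and two hydrogens on both sides of the arrow, and its fourth bond runs to O5 on the left and to O4 on the right. The step drawn here, read from left to right, is a 1,5-shift of a silyl group between the two oxygens of a silyl enol ether of a 1,3-dicarbonyl compound. The reactant `C[C:7](=[O:4])/[CH:3]=[CH:6]\[O:5][SiH2:2]C(C)(C)C` is an open chain of five heavy atoms between the two oxygens, O5, C6, C3, C7 and O4, with Si2 attached at the O5 end. O5 is bonded to Si2 and to C6. C6 bears one hydrogen and is doubly bonded to C3. C3 bears one hydrogen and is singly bonded to C7. C7 bears a methyl group and is doubly bonded to O4, the oxygen of a ketone. The drawing places O5 and C7 on the same side of the C6-C3 double bond. Between the two structures, the O4-Si2 bond forms and the O5-Si2 bond breaks. In the chain, C7-C3 rises to a double bond and C3-C6 drops to a single bond; C6-O5 rises to a double bond and O4-C7 drops to a single bond. The methyl group stays on C7, and the hydrogens stay on C6 and C3. In the product `C/[C:7](=[CH:3]/[CH:6]=[O:5])[O:4][SiH2:2]C(C)(C)C`, O4 now bears the silyl group and C7, with its methyl group, is doubly bonded to C3; C6, with its hydrogen, is an aldehyde carbon doubly bonded to O5. The drawing places O4 and C6 on the same side of the C7-C3 double bond. The geometries come from B3LYP-D3(BJ)/def2-SVP; the barriers, electronic energies in the gas phase, count from the reactant at its lowest located minimum. The barrier of this step: 4.7 kcal/mol at B3LYP-D3(BJ)/def2-SVP; 5.4 kcal/mol at B3LYP-D3(BJ)/def2-TZVP; the move, +0.7 kcal/mol. In its class, 49 steps computed alike, the same change comes to +0.8 kcal/mol in the median and to between +0.2 kcal/mol and +1.5 kcal/mol in eight of ten: this step lies inside that span. The barrier at B3LYP-D3(BJ)/def2-SVP with the class's median added came within 0.7 kcal/mol of the barrier at B3LYP-D3(BJ)/def2-TZVP in eight of ten or more of these steps: allow for as much on a next step of the class. For this step the sum is 5.5 kcal/mol and the barrier at B3LYP-D3(BJ)/def2-TZVP 5.4 kcal/mol: 0.1 kcal/mol apart, within the allowance.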